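The structures as drawn, `[CH3:3][OH:8].C/[N:4]=[CH:7]/CC1CCCC1>>[CH2:3]=[O:8].C[NH:4][CH2:7]CC1CCCC1`, show which groups sit at the reacting atoms: hydrogens and the hydroxyl oxygen on the carbon of the alcohol, a methyl group on the nitrogen of the imine, and a methylene link to a saturated ring of five carbons on the carbon of the imine. The step drawn here, read from left to right, is an uncatalysed transfer of two hydrogens from an alcohol to an imine.

The alcohol `[CH3:3][OH:8]` is methanol. Its carbon, C3, bears three hydrogens, one of them named H3, and its oxygen, O8, bears H8. No carbon substituent stands on either of these two atoms. The imine `C/[N:4]=[CH:7]/CC1CCCC1` has its double bond between N4 and C7. N4 bears the methyl group and has no hydrogen. C7 bears one hydrogen, which carries no label, and the methylene group. That methylene joins C7 to the ring, and none of the ring's bonds changes. No atom carries a formal charge on either side of the arrow.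

Six named atoms carry every change: C3, O8, H3 and H8 from the alcohol, N4 and C7 from the imine. Two bonds form and two break. H3 is the hydrogen taken from carbon: H3-C3 breaks and H3-C7 forms, which links the two carbon atoms through H3. H8 is the hydrogen taken from oxygen: O8-H8 breaks and H8-N4 forms, which links the oxygen and the nitrogen through H8. In the same step, C3-O8 rises to a double bond and C7-N4 drops to a single bond.

What is new on the right is formaldehyde `[CH2:3]=[O:8]` and the secondary amine `C[NH:4][CH2:7]CC1CCCC1`, where N4 now bears the former H8 and C7 bears the former H3.

Counted from the separated molecules; in this class two molecules meet at the saddle point; all at B3LYP-D3(BJ)/def2-SVP, geometries and harmonic frequencies too, as ideal gases at 298.15 K and 1 atm each. A Gibbs free energy of activation adds to the electronic barrier the changes in zero-point energy, thermal enthalpy and, times minus the temperature, entropy. This reaction's barrier: 19.1 kcal/mol in electronic energy, 30.2 kcal/mol in free energy; the correction is +11.1 kcal/mol. By itself the entropy term is +13.3 kcal/mol: two molecules that moved freely are one unit at the saddle point, and that motion is now vibration. Over 76 counted reactions of the class: a median of +10.6 kcal/mol, +10.0 kcal/mol to +12.3 kcal/mol for four in five; here it lies inside that range. What to try on a further reaction of the class: add 10.6 kcal/mol, allow a margin of 1.7 kcal/mol; at least four cases in five stayed inside that. Here: 29.7 kcal/mol by the sum, 30.2 kcal/mol by the calculation: 0.5 kcal/mol apart, inside the margin.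

How often such an estimate holds was counted on some computed cases of the class; for further cases it may hold less often.

On the same geometries the more reliable ωB97M-V/def2-TZVP gives this step an electronic barrier of 29.9 kcal/mol.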